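Let us put the step on the board: `CC(=O)[N-:5]/[N+:9](C)=[N:7]/C.c1cc([C:6]#[CH:4])co1>>CC(=O)[N:5]1[N:9](C)[N:7](C)[CH:4]=[C:6]1c1ccoc1`. We read the groups first. N5 carries the acetyl group and the formal negative charge. N9 next to it carries a methyl group and the formal positive charge, and N7 at the other end of the chain carries a methyl group too. On the alkyne, C6 bears the furan ring and C4 bears its hydrogen. N7-C4 and N5-C6 are the new bonds, and N7-N9 drops to a single bond. The product is a five-membered ring with three nitrogens in a row and a carbon-carbon double bond.

As drawn, from left to right, this step is a 1,3-dipolar cycloaddition of an azimine to an alkyne.

What should we make of this from the structures alone? The forecaster reasoned that the azimine should be an electron-rich dipole of high energy, and that the furan ring should ease the attack of N5 on C6. It assumed that the main cost should lie in bending the linear alkyne and pyramidalizing the ends of the dipole. For the other end of the step, one would expect two new single bonds in place of two pi bonds to release energy. The forecaster thought that the stacked nitrogen lone pairs of the ring should give some of that back.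

Now to the energies: energies are given in electronic energy at ωB97M-V/def2-TZVP//B3LYP-D3(BJ)/def2-SVP in the gas phase, unless something else is named, and a barrier is counted from the separated molecules. We begin with the bare saddle point, and the calculation gives a barrier of 15.7 kcal/mol in electronic energy above the separated molecules at ωB97M-V/def2-TZVP//B3LYP-D3(BJ)/def2-SVP in the gas phase. On the height of that saddle point, the blind forecast of 14.0 kcal/mol for the barrier in electronic energy above the separated molecules at ωB97M-V/def2-TZVP//B3LYP-D3(BJ)/def2-SVP in the gas phase was 1.7 kcal/mol too low, which counts as a hit.

Let us walk through the kinds of energy. With zero-point motion we write a barrier of 16.7 kcal/mol in electronic energy with zero-point energy above the separated molecules at ωB97M-V/def2-TZVP//B3LYP-D3(BJ)/def2-SVP in the gas phase. The enthalpy entry on our board is a barrier of 16.2 kcal/mol in enthalpy above the separated molecules at ωB97M-V/def2-TZVP//B3LYP-D3(BJ)/def2-SVP in the gas phase.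

The free energy of activation is the difference in Gibbs free energy between the transition state and the chosen starting point, the quantity that enters the rate constant of transition state theory.

The harmonic treatment gives a barrier of 30.2 kcal/mol in free energy (harmonic, 1 atm) above the separated molecules at ωB97M-V/def2-TZVP//B3LYP-D3(BJ)/def2-SVP in the gas phase. Treating the low modes after Grimme, we arrive at a barrier of 30.7 kcal/mol in free energy (low modes after Grimme, 1 atm) above the separated molecules at ωB97M-V/def2-TZVP//B3LYP-D3(BJ)/def2-SVP in the gas phase. A change of standard state brings us to a barrier of 28.3 kcal/mol in free energy (harmonic, 1 M) above the separated molecules at ωB97M-V/def2-TZVP//B3LYP-D3(BJ)/def2-SVP in the gas phase. The same change, with the Grimme treatment, brings us to a barrier of 28.8 kcal/mol in free energy (low modes after Grimme, 1 M) above the separated molecules at ωB97M-V/def2-TZVP//B3LYP-D3(BJ)/def2-SVP in the gas phase.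

Where does the count start? The two partners also form a complex, and from that minimum we write a barrier of 23.3 kcal/mol in electronic energy above the complex of the two partners at ωB97M-V/def2-TZVP//B3LYP-D3(BJ)/def2-SVP in the gas phase. From the same complex the calculation also has a barrier of 24.5 kcal/mol in free energy (low modes after Grimme, 1 atm) above the complex of the two partners at ωB97M-V/def2-TZVP//B3LYP-D3(BJ)/def2-SVP in the gas phase.

Now we turn to where the step leads. The path ends with a reaction energy of -46.1 kcal/mol in electronic energy between the minima at the two ends of the path at ωB97M-V/def2-TZVP//B3LYP-D3(BJ)/def2-SVP in the gas phase. The geometry level has a reaction energy of -46.1 kcal/mol in electronic energy between the minima at the two ends of the path at B3LYP-D3(BJ)/def2-SVP in the gas phase. The two sides as separate molecules show a reaction energy of -63.6 kcal/mol in electronic energy between the separate, relaxed molecules of the two sides at ωB97M-V/def2-TZVP//B3LYP-D3(BJ)/def2-SVP in the gas phase. The blind forecast of -40.0 kcal/mol for the reaction energy in electronic energy between the separate, relaxed molecules of the two sides at ωB97M-V/def2-TZVP//B3LYP-D3(BJ)/def2-SVP in the gas phase was 23.6 kcal/mol too high.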